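`COC(OC)[C:5]1=[CH:4][CH:6]=[CH:7][S:2][C:1]1(C)C>>COC(OC)[C:5](/[CH:4]=[CH:6]\[CH:7]=[S:2])=[C:1](C)C`

`C[C:1]1(C)[CH:5]=[CH:4][CH:6]=[CH:7][S:2]1>>C[C:1](C)=[CH:5]/[CH:4]=[CH:6]\[CH:7]=[S:2]`

As drawn, from left to right, either reaction is a six-electron ring opening of a 2H-thiopyran, in which the bond from sulfur to the saturated ring carbon breaks, to an open-chain thiocarbonyl compound with a cis middle double bond.

The dimethoxymethyl member carries a dimethoxymethyl group on C5, and the hydrogen member carries a hydrogen atom at that position; this is the one change between the two structures. Each reactant is a six-membered ring of one sulfur atom and five carbon atoms. In both, S2 is bonded to C1 and to C7, and C1, the saturated ring carbon, bears two methyl groups. C5 is double-bonded to C4, and C6 is double-bonded to C7. In both reactions one bond breaks, S2-C1, and none forms. C1-C5 rises to a double bond, C4-C6 rises to a double bond, and S2-C7 rises to a double bond, while C5-C4 drops to a single bond and C6-C7 drops to a single bond. The dimethoxymethyl group is attached to C5 through a carbon that bears two methoxy groups and one hydrogen atom. C5 is an atom of two bonds that change, C1-C5 and C5-C4, and it stands next to C1, which loses its bond to S2. Each product is an open chain with the thiocarbonyl group at one end and the dimethyl-substituted C1 near the other, and the group on C5 stays in place.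

The barriers are given in electronic energy, in the gas phase; for either member a barrier is the height above the reactant at its lowest located minimum; which barrier is the lower is said only for gaps over 1.0 kcal/mol; the energies at both levels rest on the geometries optimised at B3LYP-D3(BJ)/def2-SVP.

At M06-2X/def2-TZVP one finds a barrier of 31.4 kcal/mol for the dimethoxymethyl member and of 29.6 kcal/mol for the hydrogen member: the hydrogen member has the lower barrier, by 1.8 kcal/mol.

At ωB97M-V/def2-TZVP, the dimethoxymethyl member has a barrier of 32.4 kcal/mol and the hydrogen member one of 30.9 kcal/mol; the gap is 1.5 kcal/mol, and the lower barrier is the hydrogen member's.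

Going from M06-2X/def2-TZVP to ωB97M-V/def2-TZVP, the barrier of the dimethoxymethyl member moves by +1.0 kcal/mol, that of the hydrogen member by +1.3 kcal/mol; taken as the hydrogen member's barrier less the dimethoxymethyl member's, the gap is -1.8 kcal/mol at M06-2X/def2-TZVP and -1.5 kcal/mol at ωB97M-V/def2-TZVP, a move of 0.3 kcal/mol.

For the 263 pairs counted in this class, which 242 reactions make up, the sizes of the moves have these medians: 1.2 kcal/mol for a barrier, 0.2 kcal/mol for a gap; for eight of ten gaps the move is 0.4 kcal/mol or less; the order that is called at M06-2X/def2-TZVP, in 154 pairs, stands at ωB97M-V/def2-TZVP in 148, is turned round in none and is too close to call in 6; this pair is among those counted.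

Where a further pair of the class comes in, carry the gap over from M06-2X/def2-TZVP to ωB97M-V/def2-TZVP unchanged and allow 0.4 kcal/mol, which covers eight cases of ten; a single barrier is another matter: its median move, 1.2 kcal/mol, is at least twice the gap's, 0.2 kcal/mol; these numbers are on the change of level alone, not on how true either level is.

This pair's gap moves by 0.3 kcal/mol, within the allowance of 0.4 kcal/mol; and the order stands: the lower barrier is the hydrogen member's at M06-2X/def2-TZVP and at ωB97M-V/def2-TZVP.

How often such an estimate holds was counted on some computed cases of the class; for further cases it may hold less often.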